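`CO[C:3](=[O:1])[N-:5][N+:6]#[C:7]c1ccc(C(F)(F)F)cc1`

C3 is a carbonyl carbon that carries a methoxy group. C7 carries a phenyl ring with a trifluoromethyl group in the para position. Between these two carbons stand N5 and N6, and O1 sits on C3 as the carbonyl oxygen. The step as drawn is `CO[C:3](=[O:1])[N-:5][N+:6]#[C:7]c1ccc(C(F)(F)F)cc1>>CO[c:3]1[o:1][c:7](-c2ccc(C(F)(F)F)cc2)[n:6][n:5]1`

The step drawn here, read from left to right, is a ring closure of an N-acyl nitrile imine to a 1,3,4-oxadiazole.

The ring closes through the carbonyl oxygen of the alkoxycarbonyl group on nitrogen, not through that group's alkoxy oxygen.

What is the molecule on the left? It is an open chain, `CO[C:3](=[O:1])[N-:5][N+:6]#[C:7]c1ccc(C(F)(F)F)cc1`, neutral overall and drawn with two formal charges: a minus on N5 and a plus on N6. C7-N6 is drawn as a triple bond, and C3-O1 as a double bond. C7 has only two neighbours in this drawing, the aryl ring and N6.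

What is the molecule on the right? It is `COc1nnc(-c2ccc(C(F)(F)F)cc2)o1`, a five-membered ring of two carbons, two nitrogens and one oxygen, a methoxy group and an aryl group standing on its two carbons. It carries no formal charge.

Which bond is new? The one new bond is C7-O1, and it closes the ring. O1 now stands between the two ring carbons.

What becomes of the bonds next to it? Write the ring with alternating single and double bonds. C3-O1 drops to a single bond. N5-C3 rises to a double bond. C7-N6, triple on the left, drops to a double bond. The minus on N5 and the plus on N6 are gone.

Geometries, harmonic frequencies and energies are all computed at B3LYP-D3(BJ)/def2-SVP in the gas phase; the two reaction energies told here are taken between the reactant and the product, each at its lowest located minimum, as the product side's energy less the reactant side's; in this class one molecule becomes another; 298.15 K, every species an ideal gas at 1 atm. The electronic reaction energy of this step, -24.8 kcal/mol, becomes -21.0 kcal/mol in free energy: the correction amounts to +3.8 kcal/mol. The correction splits into +0.8 kcal/mol from zero-point energy and thermal enthalpy and +3.0 kcal/mol from the entropy term. Leaving the class aside and counting all 14,077 computed steps in which one molecule becomes another, none larger than 26 non-hydrogen atoms, the median of the corrections is 0.0 kcal/mol and four in five fall between -1.7 kcal/mol and +2.8 kcal/mol; for a step whose class is not counted, that gives: the electronic reaction energy as it stands, margin 2.8 kcal/mol. The 134 steps counted for this class have their median correction at +3.7 kcal/mol, and four in five of the corrections lie between +3.3 kcal/mol and +4.4 kcal/mol; this step's own correction lies inside that range. Knowing the class sharpens the estimate: add 3.7 kcal/mol to the electronic reaction energy of a further step to reach the one in free energy, margin 0.7 kcal/mol, as far as that range reaches from the median; neither margin says how accurate a reaction energy is at this level: each measures the spread of the correction. On this step the coarser rule adds nothing: -24.8 kcal/mol against -21.0 kcal/mol computed, 3.8 kcal/mol apart, outside the coarser rule's margin of 2.8 kcal/mol. With the class's median instead, -24.8 kcal/mol plus 3.7 kcal/mol makes -21.1 kcal/mol, 0.1 kcal/mol away from the computed -21.0 kcal/mol, inside the class's margin of 0.7 kcal/mol; on this step the class's rule is the closer of the two. On the same geometries the more reliable ωB97M-V/def2-TZVP gives this step an electronic reaction energy of -34.9 kcal/mol.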